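Bonds to make and break, in `c1c(-c2cn(-c3c[n:8]cc(c3)-c3ccccc3)nn2)ccc(C(=O)O)c1.c1c(ccc(c1)[CH2:3][Br:4])F>>c1(ccc(F)cc1)[CH2:3][n+:8]1cc(cc(c1)-c1ccccc1)-n1nnc(-c2ccc(C(=O)O)cc2)c1.[Br-:4]`: N8-C3 forms and C3-Br4 breaks. In kind, the step is a halide displacement at carbon by the ring nitrogen of a pyridine-type ring. I read the two sides. N8 sits in a ring of the substrate and carries no formal charge there. C3 is the methylene carbon of the fluorobenzyl bromide, bonded to Br4. In the products N8 bears a formal positive charge and holds C3, and Br4 stands alone as bromide. One saddle point lies between these two sides. I need its height. But height in which kind of energy? And counted from what? I commit to one convention before I touch any number: the scale is gas-phase electronic energy, from the separated molecules, if nothing else is said. The origin of both geometries and energies is OrbMol v2 (a neural network potential).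

I begin with the bare number. The saddle point of this step carries a 26.3 kcal/mol barrier, in electronic energy, above the separated molecules. Now I change the kind of energy, and I go straight to free energy. The treatment of low modes after Grimme gives each vibration an entropy between that of a harmonic oscillator and that of a free rotor, the softer the vibration the closer to the rotor, while zero-point energy and enthalpy stay harmonic. Free energy (low modes after Grimme, at 298 K and 1 atm) in place of electronic energy lifts the barrier measured from the isolated molecules by 14.5 kcal/mol. The saddle point now carries a 40.8 kcal/mol barrier, in free energy, above the separated molecules. That makes two numbers for one structure, and I keep both. The path was followed from a single initial conformer.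

Next question: where does the count begin? Two partners give me two zeros: the molecules apart, or the two joined in one minimum. I take the joined partners now, and I return to the bare energy. The saddle point carries a 33.0 kcal/mol barrier, in electronic energy, above the complex of both partners. The electronic barrier is 6.7 kcal/mol higher from the partners' complex than from the isolated molecules. One more swap of the kind of energy: the saddle point carries a 33.7 kcal/mol barrier, in free energy, above the complex of both partners. The potential aims to copy ωB97M-V/def2-TZVPD.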